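In `C[SiH:3](C)[O:2]/[CH:4]=[CH:8]\[CH:6]=[N:5]\CC#N>>C[SiH:3](C)[N:5](CC#N)/[CH:6]=[CH:8]\[CH:4]=[O:2]`, the bond N5-Si3 has to form and the bond O2-Si3 has to break. As drawn, from left to right, this step is a 1,5-shift of a silyl group from oxygen to nitrogen. The reactant is the dimethylsilyl ether of an enol that also carries an imine: O2 links Si3 to C4, C4 has a double bond to C8, C8 is joined to C6, and C6 has a double bond to N5. Neither side of the reaction has a formal charge. Si3 bears two methyl groups and one hydrogen besides O2, and C4, C8 and C6 bear one hydrogen each. N5 bears a cyanomethyl group, drawn trans to C8 across N5-C6, and the double bond C8-C4 is drawn cis, with O2 and C6 on the same side. In the product, C4-O2 rises to a double bond, which makes C4 an aldehyde carbon, and C6-C8 rises to a double bond, while C8-C4 and N5-C6 each drop to a single bond. N5 now bears Si3, C6 and the cyanomethyl group. The new double bond C6-C8 is drawn cis, with N5 and C4 on the same side. Electronic energies in the gas phase, barriers from the reactant at its lowest located minimum; both levels on geometries from B3LYP-D3(BJ)/def2-SVP. 4.6 kcal/mol at B3LYP-D3(BJ)/def2-SVP, 6.0 kcal/mol at B3LYP-D3(BJ)/def2-TZVP: this step's barrier moves by +1.4 kcal/mol between the two. The class's own record, 64 steps computed alike: a median move of +1.1 kcal/mol, eight of ten from +0.7 kcal/mol to +3.0 kcal/mol: this step lies inside that span. The class's median move, +1.1 kcal/mol, is smaller than the allowance, so it is the allowance that counts; the barrier at B3LYP-D3(BJ)/def2-TZVP of a next step computed alike is estimated by its barrier at B3LYP-D3(BJ)/def2-SVP with the class's median added, give or take 1.9 kcal/mol: in the class itself that held for eight of ten or more of the steps. This step's own barriers, 4.6 kcal/mol at B3LYP-D3(BJ)/def2-SVP and 6.0 kcal/mol at B3LYP-D3(BJ)/def2-TZVP, differ by 1.4 kcal/mol; once the median is added the distance is 0.3 kcal/mol (the sum: 5.7 kcal/mol): within the allowance. This step is itself among the 64 steps counted.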